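`C[SiH:9](C)[O:6]/[CH:7]=[CH:3]\[CH:4]=[N:2]\c1ccoc1`

What does exchanging the group on N2 do to the shift of silicon from O6 to N2, and is the transition state affected? The 3-furyl member, `C[SiH:9](C)[O:6]/[CH:7]=[CH:3]\[CH:4]=[N:2]\c1ccoc1`, and the cyclopropyl member, `C[SiH:9](C)[O:6]/[CH:7]=[CH:3]\[CH:4]=[N:2]\C1CC1`, carry the same dimethylsilyl group on O6 and the same chain of O6, C7, C3, C4 and N2. The change sits directly on N2, the atom that takes up silicon: a ring carbon of the group is bonded there. The 3-furyl group is a five-membered ring holding one oxygen, and the cyclopropyl group is a three-membered ring of carbon. In one step N2-Si9 forms and O6-Si9 breaks. C4-C3 rises to a double bond and C7-O6 rises to a double bond, while N2-C4 and C3-C7 each drop to a single bond.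

From the structures one would expect the two groups to act differently on N2. The forecaster reasoned that the cyclopropyl group would behave as a compact alkyl group, and it reasoned that the nitrogen lone pair would stay localized and available. The forecaster expected the 3-furyl ring to pull lone-pair density away from N2. The forecaster argued that a less nucleophilic N2 would bind silicon more weakly in the transition state, and that this would mean a higher barrier for the 3-furyl member. The forecaster judged the furyl ring a moderate electron sink, and it reasoned that this should limit the gap.

The level is ωB97M-V/def2-TZVP//B3LYP-D3(BJ)/def2-SVP in the gas phase and the energies are given in electronic energy, unless something else is named; a barrier is counted from the reactant at its lowest located minimum. On the order of the two members: the blind forecast that the cyclopropyl member would have the lower barrier does not hold: the barrier in electronic energy above the reactant at its lowest located minimum at ωB97M-V/def2-TZVP//B3LYP-D3(BJ)/def2-SVP in the gas phase for the cyclopropyl member, 8.0 kcal/mol, is higher than that for the 3-furyl member, 6.1 kcal/mol. The blind forecast of 2.0 kcal/mol for the gap by which the cyclopropyl member would lie below the other, both barriers taken in electronic energy above the reactant at its lowest located minimum at ωB97M-V/def2-TZVP//B3LYP-D3(BJ)/def2-SVP in the gas phase, came out 3.9 kcal/mol too large. Counted member against member, the barrier in electronic energy above the reactant at its lowest located minimum at ωB97M-V/def2-TZVP//B3LYP-D3(BJ)/def2-SVP in the gas phase of the 3-furyl member lies 1.9 kcal/mol below that of the cyclopropyl member.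

Now the two transition states. The changed group stands on N2. The bonds to ask about are N2-Si9 and then O6-Si9, and with them the charges on N2, O6 and Si9. The bond orders are of Wiberg's kind, in the IAO basis and the charges are IAO charges, at B3LYP-D3(BJ)/def2-SVP. The two members are about the same in the share of its change in bond order that N2-Si9 has made, the share of its change in bond order that O6-Si9 has made, the charge on N2, the charge on O6 and the charge on Si9, all at the transition state. The transition state is central in both members. Within the cyclopropyl member, N2-Si9 is further along than O6-Si9 at the transition state of the cyclopropyl member.

Each product, `C[SiH:9](C)[N:2](/[CH:4]=[CH:3]\[CH:7]=[O:6])c1ccoc1` and `C[SiH:9](C)[N:2](/[CH:4]=[CH:3]\[CH:7]=[O:6])C1CC1`, has silicon on N2 and a carbon-oxygen double bond at C7. As for where the step ends, the reaction energy in electronic energy between the separate, relaxed molecules of the two sides at ωB97M-V/def2-TZVP//B3LYP-D3(BJ)/def2-SVP in the gas phase for the cyclopropyl member, 2.6 kcal/mol, and that for the 3-furyl member, 2.4 kcal/mol, are about the same. A final look goes to the barriers from the geometry optimisation, where the barrier in electronic energy above the reactant at its lowest located minimum at B3LYP-D3(BJ)/def2-SVP in the gas phase for the cyclopropyl member, 6.0 kcal/mol, and that for the 3-furyl member, 6.8 kcal/mol, are about the same.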